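The forecaster saw only the drawn structures, the list of bonds that change, the method and the medium. It saw no energy, no distance and no bond order. The reactant is `C[C@H]1[C@H]2[CH2:5][O:4][C@@H]12`, a four-membered ring that holds one oxygen and is fused to a three-membered carbon ring carrying a methyl group. C5 is the methylene carbon of the four-membered ring, and it is bonded to O4. The whole step reads `C[C@@H]1[C@H]2[C@@H]1[CH2:5][O:4]2>>C[C@@H]1[C@H]2[C@@H]1[C-:5]=[O+:4]2.[H][H]`.

What must happen can be read from the drawing. C5-H5a breaks, C5-H5b breaks, and H5a-H5b forms, so both hydrogens leave one and the same carbon. In the product `C[C@H]1[C@H]2[C-]=[O+][C@@H]12` that carbon keeps two neighbours and is drawn with a negative formal charge, next to an oxygen drawn with a positive one.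

How high would the barrier be? The forecaster reasoned that the oxygen next to C5 should feed the empty orbital of the divalent carbon with its lone pair. It expected the step to cost much energy all the same, since two carbon-hydrogen bonds would be traded for a single bond between the hydrogens and a divalent carbon. The forecaster mistakenly thought that the small ring, which in fact holds the lone pair roughly parallel to the empty orbital, would hinder that alignment. From this it expected a barrier above the energy of the reaction itself.

What would the saddle point look like? The forecaster pictured an unsymmetrical departure, in which H5a would stay close to C5 and H5b would move toward it as a hydride. C5-H5a was therefore expected to be the shorter of the two breaking bonds and C5-H5b the longer. The forecaster argued that the cost in energy and a dihydrogen it expected to be almost finished should make the transition state late.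

Now the calculation, beginning with the geometry. Both bonds set out alike: the optimised reactant has a C5-H5a distance of 1.10 Å at the reactant end of the path and a C5-H5b distance of 1.10 Å. At the saddle point the optimised structure shows a C5-H5a distance of 1.88 Å at the transition state. On this bond, the forecast of 1.38 Å for C5-H5a is 0.50 Å shorter than the calculated value.

The second hydrogen comes next. For it the saddle point has a C5-H5b distance of 1.26 Å. The forecast of 1.62 Å for C5-H5b is 0.36 Å longer than the calculated value. Between the two hydrogens lies an H5a-H5b distance of 0.98 Å, to be set against an H5a-H5b distance of 0.77 Å at the product end of the path.

What does the climb cost? For everything that concerns energy, energies are given in electronic energy at ωB97M-V/def2-TZVP//B3LYP-D3(BJ)/def2-SVP in the gas phase, unless something else is named, and a barrier is counted from the minimum at the reactant end of the path. The calculation arrives at a barrier in electronic energy above the minimum at the reactant end of the path at ωB97M-V/def2-TZVP//B3LYP-D3(BJ)/def2-SVP in the gas phase that comes to 91.7 kcal/mol. As to this height, the blind forecast of 85.0 kcal/mol for the barrier in electronic energy above the minimum at the reactant end of the path at ωB97M-V/def2-TZVP//B3LYP-D3(BJ)/def2-SVP in the gas phase lies 6.7 kcal/mol under the calculated value.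

How far have the bonds come at the top? In what remains, the charges are IAO charges and the bond orders are of Wiberg's kind, in the IAO basis, at B3LYP-D3(BJ)/def2-SVP. Counted bond by bond, C5-H5a has covered 51% of the way to its product bond order at the transition state, and C5-H5b has covered 40% of the way to its product bond order. For the new bond, H5a-H5b has covered 38% of the way to its product bond order. Over all of them, the three forming and breaking bonds have made 43% of their change in bond order on average. Regarding the place of the saddle point on the path, the blind forecast that the transition state would be late does not hold: this is a central transition state.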